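`COc1ccc([C:9]#[N+:4][CH2-:5])cc1.FC[C:8]#[CH:1]>>COc1ccc([C:9]2=[N:4][CH2:5][CH:1]=[C:8]2CF)cc1`

`COc1ccc([C:9]#[N+:4][CH2-:5])cc1.FC(F)C[C:8]#[CH:1]>>COc1ccc([C:9]2=[N:4][CH2:5][CH:1]=[C:8]2CC(F)F)cc1`

One class holds both reactions shown: taken from left to right as drawn, either one is a 1,3-dipolar cycloaddition of a nitrile ylide to an alkyne.

Both reactions share one molecule on the left-hand side, the nitrile ylide. In it, C9 bears a para-methoxyphenyl ring and is triply bonded to N4, and N4, with a formal positive charge, is bonded to C5, a methylene carbon with a formal negative charge. The other molecule on the left-hand side is in both reactions a terminal alkyne, with a hydrogen atom on C1 and a carbon chain on C8. The right-hand side of each reaction is a single molecule with no formal charges, and it holds a five-membered ring. The ring consists of C9, N4, C5, C1 and C8. C9-C8 is a new bond, and C5-C1 is a new bond. C8-C1 drops to a double bond, and the carbon-nitrogen triple bond of the ylide is a double bond in the ring. No connection between two atoms is lost.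

The fluoro member and the difluoromethyl member differ in one group. Each alkyne has a methylene carbon bonded to C8, an atom whose bonds change. In the fluoro member this methylene carbon bears a fluorine atom, and in the difluoromethyl member it bears a difluoromethyl group. The changed group therefore stands one carbon away from C8 on both sides of the reaction, and on the right-hand side it lies outside the ring.

A reaction energy is, for both members, the difference between the separate, relaxed molecules of the two sides, left-hand side subtracted from right-hand side; which member has the lower, that is the more negative, reaction energy is said only for differences above 1.0 kcal/mol; reactants and products keep the structures optimised at B3LYP-D3(BJ)/def2-SVP, where their harmonic frequencies are computed as well; what is compared throughout is the reaction energy at B3LYP-D3(BJ)/def2-SVP in the gas phase; free energy is meant at 298.15 K, with each molecule as an ideal gas at 1 atm; where two molecules become one, the free motion of two is traded for vibration in one, and the entropy so lost puts the reaction energy in free energy above the electronic one.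

In electronic energy, -93.6 kcal/mol is computed as the reaction energy of the fluoro member, -91.8 kcal/mol as that of the difluoromethyl member; the fluoro member's reaction energy is the lower of the two, by 1.8 kcal/mol.

The fluoro member has a reaction energy of -74.4 kcal/mol in free energy, the difluoromethyl member one of -72.2 kcal/mol; the fluoro member's reaction energy is the lower of the two, by 2.2 kcal/mol.

On paper, the difluoromethyl member's reaction forwards and the fluoro member's backwards add up to an exchange, whose energy is the difluoromethyl member's reaction energy less the fluoro member's.

From electronic energy to free energy, +19.2 kcal/mol is the shift of the fluoro member's reaction energy and +19.6 kcal/mol that of the difluoromethyl member's; the difference was +1.8 kcal/mol and becomes +2.2 kcal/mol: a change of 0.4 kcal/mol.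

In this class, where 330 pairs of 305 reactions are counted, this change of the kind of energy shifts a reaction energy by 19.2 kcal/mol and the difference within a pair by 0.4 kcal/mol, median sizes; in eight pairs out of ten the difference changes by at most 0.8 kcal/mol; ranking is possible in electronic energy for 193 pairs: in free energy the ranking comes out the same in 169, opposite in none, too close to call in 24; this pair was itself counted for the class.

If a further pair from the class is to be judged, no correction is applied: the difference in electronic energy is taken over in free energy, and eight times out of ten that misses by 0.8 kcal/mol or less; the lower member stays the lower in 169 of 193 pairs that can be ranked; one reaction energy alone shifts by 19.2 kcal/mol in the median, at least double the 0.4 kcal/mol of a difference; the 0.8 kcal/mol reflects how the differences scatter, not how accurate the harmonic treatment is.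

In this pair the difference changes by 0.4 kcal/mol, within the rule's 0.8 kcal/mol; and the fluoro member keeps the lower reaction energy from electronic energy to free energy.

How often such an estimate holds was counted on some computed cases of the class; for further cases it may hold less often.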